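`Clc1ccc(-c2cc[c:2]([N:3]=[N+:4]=[N-:9])[n:8]c2)cc1`

On C2 of a pyridine ring stands an azide group, and the direct neighbour of C2 in that ring is the ring nitrogen N8, as the reaction shows: `Clc1ccc(-c2cc[c:2]([N:3]=[N+:4]=[N-:9])[n:8]c2)cc1>>Clc1ccc(-c2cc[c:2]3[n:3][n:4][n:9][n:8]3c2)cc1`. As drawn, from left to right, this step is an azide-tetrazole ring closure. The azide chain runs from C2 through N3 and the central N4 to the terminal N9. As drawn, N4 bears a formal positive charge and N9 a formal negative charge. N9 has N4 as its one neighbour, and N8 has two neighbours, C2 and a ring carbon bearing hydrogen. That ring carbon also bonds to the ring carbon opposite C2, which carries a phenyl ring with a chlorine para to the link between the two rings. Three carbons of the pyridine ring bear hydrogen, and C2 bears none. N8-N9 is the new bond, and it gives N9 a second neighbour and N8 a third. In the product, `Clc1ccc(-c2cc[c:2]3[n:3][n:4][n:9][n:8]3c2)cc1`, a tetrazole ring of five atoms shares an edge with the six-membered ring. Its members are C2, N3, N4, N9 and N8, four of them nitrogen, and the shared edge joins C2 to N8. C2-N3, a single bond in the reactant, gains double-bond character. The product as drawn carries no formal charges. Every barrier is taken from the reactant at its lowest located minimum; the level is B3LYP-D3(BJ)/def2-SVP throughout, and the kind of energy is electronic; the geometries are those optimised in the gas phase, and a solvent model enters by single-point energies on them. For this step a barrier of 20.8 kcal/mol in the gas phase stands beside one of 20.0 kcal/mol in a conductor-like polarizable continuum model of toluene; that makes a shift of -0.8 kcal/mol. Among the steps counted for the class, 414 in all, the shifts centre on a median of -0.6 kcal/mol, with eight of ten inside -0.9 kcal/mol to -0.2 kcal/mol; this step, itself counted, lies within that span. With a further step of the class in view, the estimate of the barrier in the conductor-like model of toluene is the value in the gas phase less 0.6 kcal/mol, plus or minus 0.4 kcal/mol (so far does the span reach from its median); no error of a continuum model is in that margin, only the spread of the shift; with 0.4 kcal/mol of margin on 0.6 kcal/mol, eight cases of ten share the sign of the shift, while its size runs from -0.9 kcal/mol to -0.2 kcal/mol. Carried out on this step, the rule gives 20.8 kcal/mol less 0.6 kcal/mol, that is 20.2 kcal/mol, while the conductor-like model of toluene gives 20.0 kcal/mol, so that 0.2 kcal/mol lies between the two, inside the margin; without the 0.6 kcal/mol of the rule the gap is 0.8 kcal/mol.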